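Here is the step: `C[Si](C)(C)OC/[CH:1]=[O+:4]/[BH3-:8]>>C[Si](C)(C)OC[CH2:1][O:4][BH2:8]`. As drawn, from left to right, this step is a hydride shift from boron to carbon in the Lewis adduct of a borane and a carbonyl compound. What came to mind first? The forecaster thought that C1 would be quite electrophilic with a positive charge on O4. Now read the drawing with me. O4 carries a formal positive charge and is bonded to B8, which carries a formal negative charge, and C1 is doubly bonded to O4. C1 also bears the trimethylsilyloxymethyl group. H8 starts on B8 and ends on C1, so B8-H8 breaks and H8-C1 forms in the same step, while C1-O4 drops to a single bond. B8 stays bonded to O4 on both sides.

What about the boron? The forecaster reasoned that boron would be a willing hydride donor with that formal negative charge to shed. It expected the neighbouring group to soften the electrophilicity of C1 slightly and to nudge the barrier upward. And the overall energy change? The forecaster argued that the step should be strongly downhill, because a dative bond and a polarised double bond would give way to a strong carbon-hydrogen bond and a strong covalent boron-oxygen bond. Where, then, should the saddle point lie? The forecaster concluded that the transition state should come early. It expected B8-H8 to be stretched only modestly beyond its normal length and H8-C1 to be still long. The forecaster reasoned that bending boron toward carbon would cost energy, and it guessed a definite height for the barrier.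

Now to the calculation. The saddle point it locates has a single imaginary frequency of 247i cm-1, and the path runs in one stage. Which bond carries that motion? Of the stretching of the two forming and breaking bonds in the imaginary mode, H8-C1 makes up 99%, and of the stretching of the two forming and breaking bonds in the imaginary mode, B8-H8 makes up 1%.

Where does the hydrogen stand at the saddle point? The optimised structure has H8-C1 measuring 2.11 Å at the transition state. The forecast of 1.50 Å for H8-C1 was 0.61 Å too short. At the other end stands H8-C1 measuring 1.10 Å at the product end of the path.

Next take the bond that breaks. The structures have B8-H8 measuring 1.22 Å at the reactant end of the path and B8-H8 measuring 1.24 Å at the transition state. The forecast of 1.33 Å for B8-H8 was 0.09 Å too long, which counts as a hit.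

For the next question you need a definition: the bond orders are of Wiberg's kind, in the IAO basis and the charges are IAO charges, at B3LYP-D3(BJ)/def2-SVP. What do the bonds look like at the saddle point? The two bonds of the moving hydrogen carry a bond order of 0.05 for H8-C1 at the transition state and a bond order of 0.88 for B8-H8. The two bonds at O4 carry a bond order of 1.54 for C1-O4 and a bond order of 0.54 for B8-O4. And how far has the change gone? H8-C1 stands at 3% of its change in bond order, and B8-H8 stands at 8% of its change in bond order. The two forming and breaking bonds have made 6% of their change in bond order on average. Alongside this comes a synchronicity of 0.54 at the transition state. The blind forecast that the transition state would be early holds: the saddle point is early.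

That leaves the energy, and you need its convention: unless something else is named, an energy here is an electronic energy at ωB97M-V/def2-TZVP on geometries from B3LYP-D3(BJ)/def2-SVP in the gas phase, and a barrier is counted from the reactant at its lowest located minimum. Across the whole step, the calculation arrives at a reaction energy of -40.0 kcal/mol in electronic energy between the separate, relaxed molecules of the two sides at ωB97M-V/def2-TZVP//B3LYP-D3(BJ)/def2-SVP in the gas phase. And how high is the climb to the saddle point? The computed path has a barrier in electronic energy above the reactant at its lowest located minimum at ωB97M-V/def2-TZVP//B3LYP-D3(BJ)/def2-SVP in the gas phase that comes to 13.7 kcal/mol. The blind forecast of 12.0 kcal/mol for the barrier in electronic energy above the reactant at its lowest located minimum at ωB97M-V/def2-TZVP//B3LYP-D3(BJ)/def2-SVP in the gas phase was 1.7 kcal/mol too low, which counts as a hit.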